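`O=[C:4]1[CH:5]=[C:6](O)[CH2:2]1`

A carbonyl oxygen sits on C4 and a hydroxyl group on C6 in the step `O=[C:4]1[CH:5]=[C:6](O)[CH2:2]1>>O=[C:4]=[CH:5][C:6](O)=[CH2:2]`. By its class are meant the steps of two public data sets, computed anew, that share its pattern of bonds formed, broken and changed in order between the same elements. The reactant is a cyclobutenone: four carbon atoms make up its ring, and the labels C2, C4, C5 and C6 cover all of them. C4 is the carbonyl carbon of a ketone inside the ring, and its two ring neighbours are C5 and C2. C5 bears one hydrogen and is joined to C6 by the only carbon-carbon double bond of the ring. C6 carries the hydroxyl group, and this makes the C5-C6 unit an enol. C2 is a methylene group with two hydrogens, and it links C6 to C4. Across the ring, the hydroxyl-bearing C6 faces the carbonyl carbon C4, and C5 and C2 are the two atoms between them. Reactant and product are isomers: no hydrogen changes its carbon, and the hydroxyl group stays on C6. The ring opens at C2-C4, which breaks; this is the one bond lost, and no bond forms between atoms that were unbonded in the reactant. The remaining changes are changes of order. C2-C6 rises to a double bond. C6-C5 drops to a single bond. C4-C5 rises to a double bond. At the saddle point, the reacting atoms form a ring of four atoms. The product is an open chain: C4 and C5 now make up a ketene unit, and C6 bears the hydroxyl group on a new double bond to C2, a terminal methylene. The geometries come from B3LYP-D3(BJ)/def2-SVP; the barriers, electronic energies in the gas phase, count from the minimum at the reactant end of the path. From B3LYP/def2-SVP to B3LYP-D3(BJ)/def2-SVP this step's barrier goes from 22.0 kcal/mol to 21.5 kcal/mol: by -0.5 kcal/mol. Eight of ten of the 40 steps of its class computed alike show a move between -0.7 kcal/mol and -0.1 kcal/mol, with a median of -0.4 kcal/mol: this step lies inside that span. For a next step of this class computed alike: add the class's median to the barrier at B3LYP/def2-SVP and allow for 0.3 kcal/mol: in eight of ten or more of these steps the sum lay that near the barrier at B3LYP-D3(BJ)/def2-SVP. This step's own sum, 21.6 kcal/mol, misses its barrier at B3LYP-D3(BJ)/def2-SVP by 0.1 kcal/mol: within the allowance; without the median added the miss is 0.5 kcal/mol; this step is itself among the 40 steps counted.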